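How far along its path does the saddle point of this step lie, and does that go with the other steps of its kind?

Let us begin with the groups on the reacting atoms, as drawn in `CC/[CH:6]=[N+:5](/C)[O-:9].N#C[C:3]#[C:2]C#N>>CC[C@@H:6]1[N:5](C)[O:9][C:2](C#N)=[C:3]1C#N`. Take the molecule on the left that holds nitrogen and oxygen. C6 carries an ethyl group and one hydrogen, and a double bond joins it to N5. N5 carries a methyl group and is also bonded to O9, which has no other neighbour. N5 bears a formal positive charge and O9 a formal negative charge. Now take the other molecule, which has no hydrogen at all. A triple bond joins C2 and C3, and each of these two carbons carries one cyano group. As drawn, the two ends of this molecule are alike, and the labels alone tell C2 from C3.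

The product on the right is a ring of five atoms: C6, N5, O9, C2 and C3, in that order around the ring. It has lost nothing: every atom on the left is still present.

The step drawn here, read from left to right, is a 1,3-dipolar cycloaddition of a nitrone to an alkyne.

Let us walk through what changes. Two bonds form, C6-C3 and O9-C2. C6-N5 drops to a single bond, and C3-C2 drops to a double bond, which is the one double bond of the ring as drawn. N5 and O9 are bonded on both sides of the arrow, and the product is drawn with no formal charge on either atom.

Now read each reacting atom in the product. C6 has four different neighbours: the ethyl group, its hydrogen, N5 and C3. It is drawn as a stereocentre. N5 has the methyl group, C6 and O9. O9 sits between N5 and C2. C2 has O9, C3 and its cyano group, and C3 has C6, C2 and its cyano group. So each cyano group stays on its own ring carbon, one of them next to the ring oxygen and the other next to C6.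

At the saddle point the reacting atoms C6, N5, O9, C2 and C3 form a ring of five atoms. From that saddle point a path was followed down to both ends.

How far a bond has come means the share that it has made of its change in Wiberg bond order between the path's two ends; energies are electronic, at B3LYP-D3(BJ)/def2-SVP, in the gas phase, counted from the complex of the two partners. This step's barrier is 10.0 kcal/mol and its reaction energy -39.4 kcal/mol. The saddle point has C6-C3 at 2.26 Å (bond order 0.28) and O9-C2 at 2.01 Å (bond order 0.35).

The 223 steps of its class, computed alike, have a median of 31% for how far the two forming bonds have come at the saddle point, and eight of ten lie between 28% and 33%; here it is 30% on the mean: this step lies inside that span. Up to a reaction energy of -43.3 kcal/mol, their median, these steps make up the more downhill half, with saddle points at a median of 29%; the other half at 32%: in this class the bonds have come less far at the saddle points of the more downhill steps; this step is of the less downhill half. Taken class by class, 87 classes computed alike: the classes' saddle points lie at a median of 27% in the third with the most downhill median reaction energies (-107.9 kcal/mol to -31.5 kcal/mol), 39% in the middle third, 51% in the third at the uphill end (-9.5 kcal/mol to +39.7 kcal/mol); this step's class, at -43.3 kcal/mol, belongs to the first third; for related steps textbooks know this direction, the more downhill the earlier the saddle point, as the Hammond postulate.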